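Reading the groups off `C/[N+:1]([O-:3])=[CH:7]/C1CC1.COC[N:4]=[CH2:5]>>COC[N:4]1[C@@H:7](C2CC2)[N:1](C)[O:3][CH2:5]1`: N1 carries a methyl group and the formal positive charge, O3 is the negatively charged oxygen on N1, and C7 carries a cyclopropyl ring and one hydrogen. In the other molecule, N4 carries the methoxymethyl group and C5 is a bare methylene end.

On the right-hand side C7 is joined to N4 and O3 is joined to C5, so two bonds form, C7-N4 and O3-C5. The product has a five-membered ring made of N4, C7, N1, O3 and C5. C7-N1 drops to a single bond, and N4-C5 drops to a single bond. The formal charges on N1 and O3 are gone in the product, and C7 is drawn there as a stereocentre.

As drawn, from left to right, this step is a 1,3-dipolar cycloaddition of a nitrone to an imine.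

Note to self on where the geometries come from: the saddle point has the exo shape, and it and the minima on both sides were optimised at B3LYP-D3(BJ)/def2-SVP. Every other level here is a single point on those geometries.

Two things are open. In which direction and by how much does the barrier differ between the geometry's own level and each single-point level? And how high is the barrier at each of them?

Convention for these notes: unless the sentence names something else, read every energy as electronic energy at B3LYP-D3(BJ)/def2-SVP in the gas phase and every barrier as measured from the separated molecules.

Shifts go down on the page ahead of the barriers themselves. Start with the level that has the diffuse triple-split basis set: in electronic energy in the gas phase, the change from B3LYP-D3(BJ)/def2-SVP to M06-2X/6-311+G(d,p)//B3LYP-D3(BJ)/def2-SVP raises the barrier, counted from the separated molecules, by 2.8 kcal/mol. The next level in line has a different basis set: in electronic energy in the gas phase, the change from B3LYP-D3(BJ)/def2-SVP to M06-2X/def2-TZVP//B3LYP-D3(BJ)/def2-SVP raises the barrier, counted from the separated molecules, by 4.8 kcal/mol. The remaining level keeps that basis set and has a different functional: in electronic energy in the gas phase, the change from B3LYP-D3(BJ)/def2-SVP to ωB97M-V/def2-TZVP//B3LYP-D3(BJ)/def2-SVP raises the barrier, counted from the separated molecules, by 3.7 kcal/mol.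

Now the barriers, in the same order. The reference point for all three shifts is a barrier of 9.9 kcal/mol in electronic energy above the separated molecules at B3LYP-D3(BJ)/def2-SVP in the gas phase. The first single point gives a barrier of 12.7 kcal/mol in electronic energy above the separated molecules at M06-2X/6-311+G(d,p)//B3LYP-D3(BJ)/def2-SVP in the gas phase. The second one comes to a barrier of 14.7 kcal/mol in electronic energy above the separated molecules at M06-2X/def2-TZVP//B3LYP-D3(BJ)/def2-SVP in the gas phase. The third one gives a barrier of 13.6 kcal/mol in electronic energy above the separated molecules at ωB97M-V/def2-TZVP//B3LYP-D3(BJ)/def2-SVP in the gas phase.

What about the two ends of the step, with the same levels in the same order? The geometry's own level has a reaction energy of -24.2 kcal/mol in electronic energy between the separate, relaxed molecules of the two sides at B3LYP-D3(BJ)/def2-SVP in the gas phase. The first single point has a reaction energy of -28.3 kcal/mol in electronic energy between the separate, relaxed molecules of the two sides at M06-2X/6-311+G(d,p)//B3LYP-D3(BJ)/def2-SVP in the gas phase. The second one has a reaction energy of -26.8 kcal/mol in electronic energy between the separate, relaxed molecules of the two sides at M06-2X/def2-TZVP//B3LYP-D3(BJ)/def2-SVP in the gas phase. The third one has a reaction energy of -27.6 kcal/mol in electronic energy between the separate, relaxed molecules of the two sides at ωB97M-V/def2-TZVP//B3LYP-D3(BJ)/def2-SVP in the gas phase.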